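`C[C:7](=O)[O:2]/[C:9](C)=[N:1]/c1cccc(C#N)c1`

Read the drawings first: N1 carries the group that varies, while C9 and C7 each carry a methyl group. The 3-cyanophenyl member is `C[C:7](=O)[O:2]/[C:9](C)=[N:1]/c1cccc(C#N)c1>>C[C:7](=O)[N:1](c1cccc(C#N)c1)[C:9](C)=[O:2]`, and the methoxymethyl member is `COC/[N:1]=[C:9](\C)[O:2][C:7](C)=O>>COC[N:1]([C:9](C)=[O:2])[C:7](C)=O`. In the first, N1 is bonded to a ring carbon, with the cyano group at the meta position. In the second, N1 is bonded to a methylene carbon that bears the ether oxygen. Everything else is shared. N1 starts out doubly bonded to C9, and O2 links C9 to the acetyl carbon C7. In the step, N1-C7 forms and O2-C7 breaks, while C9-N1 drops to a single bond and C9-O2 rises to a double bond. The one change therefore sits directly on an atom that gains a bond.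

From the structures alone, the lone pair on N1 should be largely available in the methoxymethyl member. The forecaster expected the ether oxygen to have only a small inductive effect. With the aryl group, it expected the ring to share the lone pair, and it expected the cyano group to strengthen that sharing. The forecaster reasoned that N1 would then be a poorer nucleophile toward C7. It also expected that reactant to give up some conjugation on the way to the transition state. The forecaster concluded that the methoxymethyl member would have the lower barrier, and it also guessed the size of the gap.

The level is ωB97M-V/def2-TZVP//B3LYP-D3(BJ)/def2-SVP in the gas phase and the energies are given in electronic energy, unless something else is named; a barrier is counted from the reactant at its lowest located minimum. On which member comes out below, the blind forecast that the methoxymethyl member would have the lower barrier holds: the barrier in electronic energy above the reactant at its lowest located minimum at ωB97M-V/def2-TZVP//B3LYP-D3(BJ)/def2-SVP in the gas phase for the methoxymethyl member, 18.2 kcal/mol, is lower than that for the 3-cyanophenyl member, 20.8 kcal/mol. The blind forecast of 4.0 kcal/mol for the gap by which the methoxymethyl member would lie below the other, both barriers taken in electronic energy above the reactant at its lowest located minimum at ωB97M-V/def2-TZVP//B3LYP-D3(BJ)/def2-SVP in the gas phase, came out 1.4 kcal/mol too large, which counts as a hit. Going from one member to the other, the barrier in electronic energy above the reactant at its lowest located minimum at ωB97M-V/def2-TZVP//B3LYP-D3(BJ)/def2-SVP in the gas phase of the 3-cyanophenyl member lies 2.6 kcal/mol above that of the methoxymethyl member.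

Now the two transition states. Charges are IAO charges and bond orders are Wiberg bond orders in the IAO basis, at B3LYP-D3(BJ)/def2-SVP. The varied group stands on N1. The bond to ask about is N1-C7, and then O2-C7. For these bonds and the atoms around them, the two members are about the same in the mean share of their change in bond order that the two forming and breaking bonds have made, the charge on O2 and the charge on C7, all at the transition state. On position along the path, the transition state is central in both members. On N1 itself, the charge on N1 at the transition state of the 3-cyanophenyl member, -0.29 e, is more positive than that at the transition state of the methoxymethyl member, -0.34 e. For how evenly the bonds change, the synchronicity at the transition state of the 3-cyanophenyl member, 0.84, is smaller than that at the transition state of the methoxymethyl member, 0.92.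

Next, the end of the step. The products are `C[C:7](=O)[N:1]([C:9](C)=[O:2])c1cccc(C#N)c1` and `COC[N:1]([C:9](C)=[O:2])[C:7](C)=O`, each with two acetyl groups on N1. Between the two sides of each reaction, the reaction energy in electronic energy between the separate, relaxed molecules of the two sides at ωB97M-V/def2-TZVP//B3LYP-D3(BJ)/def2-SVP in the gas phase for the 3-cyanophenyl member, -10.8 kcal/mol, is higher than that for the methoxymethyl member, -17.6 kcal/mol. One last look, at the level of the geometries: the barrier in electronic energy above the reactant at its lowest located minimum at B3LYP-D3(BJ)/def2-SVP in the gas phase for the 3-cyanophenyl member, 17.8 kcal/mol, is higher than that for the methoxymethyl member, 16.4 kcal/mol.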